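Note to self, so I can pick this step up again later: `CS(=O)(=O)/[CH:1]=[CH:2]/[CH:9]=[CH2:3].CN(C)C(=O)[C:4]#[CH:5]>>CN(C)C(=O)[C:4]1=[CH:5][CH2:3][CH:9]=[CH:2][C@@H:1]1S(C)(=O)=O`. Groups first. The methylsulfonyl group sits right on C1, one end of the four-carbon chain C1, C2, C9, C3, and the far end, C3, is a bare methylene. On the alkyne, C4 carries the dimethylamide group and C5 bears a hydrogen. Two bonds form, C3-C5 and C1-C4. Along the old chain, C9-C2 rises to a double bond, C3-C9 drops to a single bond, and C2-C1 drops to a single bond. C5-C4 is drawn triple on the left and double on the right. The product has a six-membered ring, with the sulfonyl group on C1 and the amide group on the neighbouring C4.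

The step drawn here, read from left to right, is a Diels-Alder reaction with an alkyne as the dienophile. Turning an acyl group about its bond to the alkyne carbon can give more than one saddle point, and only one of them is given here, so its barrier is not shown to be the lowest; a check of eight reactions of amide, aldehyde, trifluoromethyl ketone and diester alkynes (b3lyp-d3bj with def2-svp, up to five starts each) found two to four, the two lowest about the same in height on six, close on two.

At the saddle point the reacting atoms form a ring of six atoms. That saddle point and the minima on both sides were optimised at B3LYP-D3(BJ)/def2-SVP, and every other level below is a single point on those structures. What I want to pin down: how high is the barrier, how large is the reaction energy, and how far do these numbers differ from level to level?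

The level is B3LYP-D3(BJ)/def2-SVP in the gas phase, the energies are given in electronic energy and a barrier is counted from the separated molecules, unless something else is named. The geometry's own level puts this step at a barrier of 6.1 kcal/mol at B3LYP-D3(BJ)/def2-SVP in the gas phase, in electronic energy, above the separated molecules. For the whole step, the calculation has a reaction energy of -75.9 kcal/mol at B3LYP-D3(BJ)/def2-SVP in the gas phase, in electronic energy, between the separate, relaxed molecules of the two sides.

Now the same structures with the dispersion term left off, which is B3LYP/def2-SVP. Here the step comes out with a barrier of 18.9 kcal/mol at B3LYP/def2-SVP//B3LYP-D3(BJ)/def2-SVP in the gas phase, in electronic energy, above the separated molecules. Its energy balance is a reaction energy of -63.4 kcal/mol at B3LYP/def2-SVP//B3LYP-D3(BJ)/def2-SVP in the gas phase, in electronic energy, between the separate, relaxed molecules of the two sides. For the dispersion term itself, at B3LYP-D3(BJ)/def2-SVP, in electronic energy, the D3(BJ) dispersion term lowers the barrier, counted from the separated molecules, by 12.8 kcal/mol.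

Then comes M06-2X/6-31G(d), which changes functional and basis set at once. This single point yields a barrier of 11.7 kcal/mol at M06-2X/6-31G(d)//B3LYP-D3(BJ)/def2-SVP in the gas phase, in electronic energy, above the separated molecules. Over the whole step it yields a reaction energy of -74.7 kcal/mol at M06-2X/6-31G(d)//B3LYP-D3(BJ)/def2-SVP in the gas phase, in electronic energy, between the separate, relaxed molecules of the two sides. Side by side with the geometry's own level, set against B3LYP-D3(BJ)/def2-SVP, M06-2X/6-31G(d)//B3LYP-D3(BJ)/def2-SVP raises the barrier, counted from the separated molecules, by 5.6 kcal/mol; both barriers are in electronic energy in the gas phase. Outside that comparison, ωB97M-V/def2-TZVP, which benchmarks usually find more accurate, gives this step a barrier of 16.5 kcal/mol and a reaction energy of -68.9 kcal/mol on the same geometries.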